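Look at the structure before anything else. The reactant `O=[C:3]1N[CH2:8][C@H:7]2C[N:9]12` holds a ring of five atoms: the carbonyl carbon C3, an amide nitrogen that carries a hydrogen, the methylene carbon C8, the methine carbon C7 and the bridgehead nitrogen N9. C3 bears the carbonyl oxygen and sits between two nitrogens. C7 and N9 are also joined through one further methylene carbon, so a ring of three atoms is fused onto the ring of five.

What has to happen? The products are `C1[N:9]=[CH:7]1` and `O=[C:3]1N[CH2:8]1`, two rings of three atoms each. C8-C7 breaks and C3-N9 breaks, while C3-C8 forms as the new bond that closes the ring around the carbonyl carbon. C7-N9 rises to a double bond. The four reacting atoms C3, C8, C7 and N9 make up a ring of four at the transition state.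

What would you guess from the drawing alone? A forecaster who saw only the structures expected both small-ring products to be high in energy. It reasoned that such a costly step should have a late transition state. The forecaster argued that the barrier would have to exceed both the reaction energy and the price of cutting a carbon-carbon single bond, so it expected a very tall climb. The forecaster thought that C3-C8 could close only once C8 had been freed, so it expected C8-C7 to change before C3-C8. The forecaster pictured a path in two stages, with bond breaking expected in one stage and ring closure expected in the other.

Now walk along the path. Two conventions come before any number: by bond order is meant the Wiberg bond order in the IAO basis, and the level is B3LYP-D3(BJ)/def2-SVP in the gas phase and the energies are given in electronic energy, unless something else is named; a barrier is counted from the minimum at the reactant end of the path.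

Where do the three bonds stand on the way up? Keep your eye on the two old bonds at C8 and C3 and on the gap between C3 and C8. The calculation gives this position: 26% into the stretch of the path in which the bonds change, the electronic energy at B3LYP-D3(BJ)/def2-SVP in the gas phase stands at 81.0 kcal/mol above the minimum at the reactant end of the path; C3-C8 is 2.24 Å long (bond order 0.07), C8-C7 is 2.09 Å long (0.70), C3-N9 is 1.84 Å long (0.65).

Where is the top? According to the calculation, the transition state lies at 66% of the stretch of the path in which the bonds change. On that location: the blind forecast that the transition state would be late holds: judged by how far the bond changes have come, the transition state is late.

How high is it? The calculation gives a 119.1 kcal/mol barrier in electronic energy above the minimum at the reactant end of the path at B3LYP-D3(BJ)/def2-SVP in the gas phase. With the second functional on the same geometries it gives a 123.3 kcal/mol barrier in electronic energy above the minimum at the reactant end of the path at ωB97M-V/def2-TZVP//B3LYP-D3(BJ)/def2-SVP in the gas phase. On the height: the blind forecast of 60.0 kcal/mol for the barrier in electronic energy above the minimum at the reactant end of the path at B3LYP-D3(BJ)/def2-SVP in the gas phase came out 59.1 kcal/mol too low.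

Do the bonds change at once or in sequence? The calculation finds that C8-C7 is half changed at 39% of the stretch of the path in which the bonds change, and that C3-C8 is half changed at 77% of that stretch. On the sequence: the blind forecast that C8-C7 would change before C3-C8 along the path holds: along the path C8-C7 changes before C3-C8. For the other breaking bond, along the path C3-C8 lags behind C3-N9. On the shape of the path: the blind forecast that the path would run in two stages does not hold: the path has a single stage.

What is left to look at? Go to the product end and check the new bond across the carbonyl ring and the distances between the two separating fragments, where the calculation shows that 99% into the stretch of the path in which the bonds change, the electronic energy at B3LYP-D3(BJ)/def2-SVP in the gas phase stands at 92.4 kcal/mol above the minimum at the reactant end of the path; C3-C8 is 1.62 Å long (bond order 0.81), C8-C7 is 2.77 Å long (0.01), C3-N9 is 2.58 Å long (0.02).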